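`CCO[C-:3]([C:7](C)=[CH2:2])[N+:1](C)=[CH2:4]`

Start with what hangs on each atom. The carbon C3 carries an ethoxy group and a formal negative charge, and it has two neighbours. On one side stands the nitrogen N1, with a formal positive charge, a methyl group and a double bond out to the methylene end C4. On the other side stands C7, with a methyl group and a double bond out to the methylene end C2. The two methylene ends, C2 and C4, carry only hydrogens. The step as drawn is `CCO[C-:3]([C:7](C)=[CH2:2])[N+:1](C)=[CH2:4]>>CCO[C:3]1=[C:7](C)[CH2:2][CH2:4][N:1]1C`.

Reading across the arrow, C4-C2 forms, and N1, C3, C7, C2 and C4 make up a five-membered ring in the product. N1-C4 drops to a single bond, C7-C2 drops to a single bond, and C3-C7 rises to a double bond. The ethoxy group stays on C3, and each methyl group stays on its own atom.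

The step drawn here, read from left to right, is a 1,5-electrocyclisation of a C-vinyl azomethine ylide.

How high is the barrier on the way to that new bond? And how much does the number change when the level changes? The saddle point and the minima on both sides were optimised at B3LYP-D3(BJ)/def2-SVP, and every other level here is a single point on those geometries. Unless the sentence names something else, read every energy as electronic energy at B3LYP-D3(BJ)/def2-SVP in the gas phase and every barrier as measured from the reactant at its lowest located minimum.

Take the shifts before the barriers. Begin with the dispersion term. At B3LYP-D3(BJ)/def2-SVP, in electronic energy, the D3(BJ) dispersion term moves the barrier, counted from the reactant at its lowest located minimum, by 0.3 kcal/mol: the two values count as about the same. Then comes the other single point. From B3LYP-D3(BJ)/def2-SVP to PBE0-D3(BJ)/def2-TZVP//B3LYP-D3(BJ)/def2-SVP the barrier, counted from the reactant at its lowest located minimum, moves by 0.0 kcal/mol: the two values count as about the same; both barriers are in electronic energy in the gas phase.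

Now the barriers themselves, in that same order. With the saddle point and the minima on both sides kept as optimised at B3LYP-D3(BJ)/def2-SVP, the barrier in electronic energy above the reactant at its lowest located minimum in the gas phase comes to 6.0 kcal/mol at B3LYP-D3(BJ)/def2-SVP, 5.7 kcal/mol at B3LYP/def2-SVP and 6.0 kcal/mol at PBE0-D3(BJ)/def2-TZVP.

Next, the reaction energies, taken in the same order of levels. The step from the open chain to the ring carries a -45.6 kcal/mol reaction energy in electronic energy between the reactant and the product, each at its lowest located minimum at B3LYP-D3(BJ)/def2-SVP in the gas phase. The next single point gives a -46.3 kcal/mol reaction energy in electronic energy between the reactant and the product, each at its lowest located minimum at B3LYP/def2-SVP//B3LYP-D3(BJ)/def2-SVP in the gas phase. The last one gives a -49.7 kcal/mol reaction energy in electronic energy between the reactant and the product, each at its lowest located minimum at PBE0-D3(BJ)/def2-TZVP//B3LYP-D3(BJ)/def2-SVP in the gas phase.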